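What could the forecaster see, and what was hidden from it? It had the drawn reactant `C[C:2]1=[C:3](N)C[C:8](N)=[N:5]N1`, the drawn product `C[C@@]12NN1[C@]1(N)C[C@@]12N`, the list of bonds that change and the method. It had no energy, no length and no bond order. Everything it said had to come from the drawing.

The drawing says this much. The reactant is a six-membered ring with two double bonds. One joins C2, which bears the methyl group, to C3, which bears an amino group. The other joins C8, which also bears an amino group, to N5. A methylene group links C3 and C8, and a ring nitrogen with its hydrogen links N5 and C2. In the product C8-C3 forms and C2-N5 forms across the ring. C2-C3 drops to a single bond and C8-N5 drops to a single bond. With labels the step is `C[C:2]1=[C:3](N)C[C:8](N)=[N:5]N1>>C[C@@:2]12N[N:5]1[C@:8]1(N)C[C@@:3]12N`.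

From here the forecaster reasoned toward a barrier. It pictured two double bonds adding to each other inside one ring, a union that should be thermally disfavoured when both bonds close at once. The forecaster judged that the small fused rings of the product would place it high in energy. A costly climb was therefore expected. The forecaster thought that the amino groups would polarise the two double bonds, and that this would let the closure soften its cost without removing it. The forecaster argued that the costly product should push the transition state late. It concluded that both new bonds would already be fairly short there, and it guessed that C2-N5 would be the shorter of the two.

What has to be known first? The geometry of the saddle point, where the reacting atoms form a ring of four atoms. The carbon-carbon contact is the one to ask about at the start. The optimised structure shows a C8-C3 distance of 2.18 Å at the transition state, against a C8-C3 distance of 1.54 Å at the product end of the path. On that contact, the blind forecast of 2.12 Å for C8-C3 at the transition state was 0.06 Å too short, which counts as a hit. How close have carbon and nitrogen come? Here the calculation finds a C2-N5 distance of 1.64 Å, with a C2-N5 distance of 1.45 Å at the product end of the path as the end value. The blind forecast of 2.00 Å for C2-N5 at the transition state was 0.36 Å too long.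

Lengths alone do not say how much bonding there is, and that needs a definition: by bond order is meant the Wiberg bond order in the IAO basis, by charge the IAO charge, at B3LYP-D3(BJ)/def2-SVP. The saddle point carries a C8-C3 bond order of 0.22 at the transition state and a C2-N5 bond order of 0.62. What of the two former double bonds? They stand at a C2-C3 bond order of 1.05 and a C8-N5 bond order of 1.08. How does this read as progress along each bond's own change? C8-C3 stands at 23% of its change in bond order, and C2-N5 stands at 65% of its change in bond order. For the pair, the two forming bonds have made 44% of their change in bond order on average. Regarding the place of the saddle point on the path, the blind forecast that the transition state would be late does not hold: this is a central transition state.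

Does the electron distribution shift on the way up? The calculation has C2 with a charge of 0.02 e at the reactant end of the path and C2 with a charge of 0.25 e at the transition state. Its neighbour is C3 with a charge of 0.04 e at the reactant end of the path and C3 with a charge of -0.24 e at the transition state.

What remains is the height, and a height needs a convention. In what follows, barriers are counted from the minimum at the reactant end of the path; unless something else is named they are given in electronic energy, in the gas phase, at M06-2X/def2-TZVP//B3LYP-D3(BJ)/def2-SVP. Where does the product lie? The two ends of the path are separated by a reaction energy of 68.3 kcal/mol in electronic energy between the minima at the two ends of the path at M06-2X/def2-TZVP//B3LYP-D3(BJ)/def2-SVP in the gas phase. And the climb itself? The computed path passes over a 92.0 kcal/mol barrier in electronic energy above the minimum at the reactant end of the path at M06-2X/def2-TZVP//B3LYP-D3(BJ)/def2-SVP in the gas phase. For this height, the blind forecast of 62.0 kcal/mol for the barrier in electronic energy above the minimum at the reactant end of the path at M06-2X/def2-TZVP//B3LYP-D3(BJ)/def2-SVP in the gas phase was 30.0 kcal/mol too low.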